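Trust only the drawing at the start. In `COC(=O)[C:9]1=[CH:5][C@H:2]2C[C@@H](c3ccoc3)[C@@H:7]1[O:1][C:6]2=O`, C9 carries the ester group and is double-bonded to C5. C7 is the neighbour of C9 and carries O1, the ring oxygen of the lactone bridge. C5 is bonded in turn to C2, which carries C6, the carbonyl carbon of that bridge. The furyl group stands on the ring carbon next to C7, and a methylene group joins that carbon to C2.

The step as drawn: `COC(=O)[C:9]1=[CH:5][C@H:2]2C[C@@H](c3ccoc3)[C@@H:7]1[O:1][C:6]2=O>>COC(=O)[C:9]1=[CH:7][C@H](c2ccoc2)C[CH:2]=[CH:5]1.O=[C:6]=[O:1]`. As drawn, from left to right, this step is a retro-Diels-Alder loss of carbon dioxide from the bicyclic adduct of a 2-pyrone and an alkene. Which bonds must change? C2-C6 breaks and C7-O1 breaks. C2-C5 rises to a double bond, C9-C7 rises to a double bond, and C5-C9 drops to a single bond. O1-C6 rises to a double bond in the carbon dioxide.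

The forecaster expected one transition state and no intermediate on the way. The forecaster judged C7-O1 to be more polar and weaker than C2-C6. It expected the electron deficiency emerging at C7 to spread over the ester-bearing alkene. It reasoned that the oxygen end of the departing fragment could hold the extra electron density. The forecaster concluded that C7-O1 would run ahead of C2-C6 within the one stage. The forecaster reasoned that a conjugated diene and freed carbon dioxide would be the only payoff. It expected the ester conjugation to lower the barrier slightly. The forecaster assumed a mildly downhill step and pictured both breaking bonds stretched at the saddle. It concluded that the transition state would sit roughly midway.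

None of that counts until it is tested against the calculation. What follows is electronic energy at B3LYP-D3(BJ)/def2-SVP in the gas phase wherever nothing else is named, with each barrier counted from the minimum at the reactant end of the path. The bond orders are of Wiberg's kind, in the IAO basis.

How many stages does the path really have? The blind forecast that the path would run in one stage holds: the path has a single stage.

Where do C7-O1 and C2-C6 stand on the climb? At 27% of the stretch of the path in which the bonds change the electronic energy at B3LYP-D3(BJ)/def2-SVP in the gas phase is 24.7 kcal/mol above the minimum at the reactant end of the path, with C2-C6 at 1.60 Å (bond order 0.83), C7-O1 at 1.92 Å (0.61).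

Where does the transition state lie? The transition state comes at 52% of the stretch of the path in which the bonds change. The blind forecast that the transition state would be central holds: judged by how far the bond changes have come at the transition state, 56% on average (under 40% early, over 60% late), the transition state is central; the per cent of the stretch says where it lies on the way, which is another measure.

Which of C7-O1 and C2-C6 goes first? C7-O1 is half changed at 39% of the stretch of the path in which the bonds change, while C2-C6 is half changed at 57% of that stretch. The blind forecast that C7-O1 would change before C2-C6 along the path holds: along the path C2-C6 lags behind C7-O1.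

And how high is the pass? The calculation gives a barrier of 39.1 kcal/mol in electronic energy above the minimum at the reactant end of the path at ωB97M-V/def2-TZVP//B3LYP-D3(BJ)/def2-SVP in the gas phase. Next comes a barrier of 32.8 kcal/mol in electronic energy above the minimum at the reactant end of the path at B3LYP-D3(BJ)/def2-SVP in the gas phase. The blind forecast of 32.0 kcal/mol for the barrier in electronic energy above the minimum at the reactant end of the path at B3LYP-D3(BJ)/def2-SVP in the gas phase was 0.8 kcal/mol too low, which counts as a hit.

What remains of C2-C6 and C7-O1 beyond the saddle? At 97% of the stretch of the path in which the bonds change the electronic energy at B3LYP-D3(BJ)/def2-SVP in the gas phase is 13.9 kcal/mol above the minimum at the reactant end of the path, with C2-C6 at 2.39 Å (bond order 0.08), C7-O1 at 2.43 Å (0.03). At 97% of that stretch the path is not yet at its end: the energy there lies 20.5 kcal/mol above the minimum at the product end of the path. The full step carries a -6.6 kcal/mol reaction energy in electronic energy between the minima at the two ends of the path at B3LYP-D3(BJ)/def2-SVP in the gas phase.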